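`[H]/N=[C:9](/[N:8](C)[C:3](C)=O)[CH:6](C)C`

C6-C3 has to form, C6-C9 and N8-C3 have to break, and the step that does it is `[H]/N=[C:9](/[N:8](C)[C:3](C)=O)[CH:6](C)C>>C[C:3](=O)[CH:6](C)C.C[N:8]=[C:9]=N`. In this step, as in every member of its class, a carbon-carbon bond forms, a carbon-carbon bond breaks, a carbon-nitrogen bond breaks and a carbon-nitrogen single bond becomes a double bond; the members are steps that start from one molecule, all from two public data sets and recomputed here. For the class it counts which bonds change and which of them share an atom, nothing else in the molecule; no member has more than 10 non-hydrogen atoms.

Reactant first: `[H]/N=[C:9](\[CH:6](C)C)[N:8](C)[C:3](C)=O`, an open chain built round C9. As drawn, C9 carries a double bond to an imine nitrogen holding one hydrogen, a single bond to N8 and a single bond to C6. C6 is the methine carbon of an isopropyl group: one hydrogen and two methyl groups on it, and C9 as its remaining neighbour. N8 is a tertiary nitrogen with three neighbours: C9, a methyl group and C3. C3 is the carbonyl carbon of an acetyl group, with a double bond to oxygen and a methyl group of its own. Read along the chain, the reacting atoms run C6, C9, N8, C3, with C6 and C3 at the two ends and unbonded to each other in the reactant. At the saddle point the reacting atoms form a ring of four atoms: C6, C3, N8 and C9.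

Two molecules stand on the product side. In the ketone `C[C:3](=O)[CH:6](C)C`, the new C6-C3 bond joins the isopropyl group to the carbonyl carbon. The other product is the carbodiimide `C[N:8]=[C:9]=N`. There N8-C9 rises to a double bond, C9 bears two double bonds, one to N8 and one to the nitrogen with the hydrogen, and N8 keeps its methyl group as its one other neighbour.

In this class one molecule passes through the saddle point; level, geometries and harmonic frequencies: B3LYP-D3(BJ)/def2-SVP, gas phase; both barriers count from the minimum at the reactant end of the path. At absolute zero the vibrations still hold energy, the zero-point energy; its change up to the saddle point corrects the electronic barrier. This step's barrier: 86.9 kcal/mol in electronic energy, 82.6 kcal/mol with zero-point energy; the correction is -4.3 kcal/mol. -3.2 kcal/mol is the median correction over 151 of the class's steps, and -4.2 kcal/mol to -2.4 kcal/mol holds four in five of them; the step told here lies under that range. For a further step of the class: its electronic barrier less 3.2 kcal/mol, margin 1.0 kcal/mol: enough in at least four of five counted steps. Applied here the rule yields 83.7 kcal/mol, the calculation 82.6 kcal/mol; that leaves 1.1 kcal/mol, which is outside the margin.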